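`COc1ccc([C:5]2=[CH:9][CH2:3][C:7](=[O:4])[CH2:6]2)cc1`

Start with the two bonds that have to break, C3-C7 and C6-C7: `COc1ccc([C:5]2=[CH:9][CH2:3][C:7](=[O:4])[CH2:6]2)cc1>>COc1ccc([C:5]([CH:9]=[CH2:3])=[CH2:6])cc1.[C-:7]#[O+:4]`. The step drawn here, read from left to right, is a cheletropic loss of carbon monoxide from a cyclic ketone to a diene.

The reactant is a five-membered cyclic ketone with one double bond in the ring and a para-methoxyphenyl group on one carbon of that double bond. In the labels, C7 is the carbonyl carbon, double-bonded to O4, and its two ring bonds are the two that break. C3 and C6 are both methylene carbons. C5 carries the aryl group, and C9 carries one hydrogen. On the product side stand two molecules. One is an open-chain diene, with the aryl group on C5, an inner carbon of the chain, and with C3 and C6 as its two methylene ends. The other is carbon monoxide, made of C7 and O4 alone, drawn with a triple bond, a formal negative charge on C7 and a formal positive charge on O4. No bond forms between two atoms that were apart in the reactant. The remaining changes lie in bonds already present: C5-C9, the ring double bond, drops to a single bond, while C3-C9 rises to a double bond and C5-C6 rises to a double bond.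

Energies, geometries and harmonic frequencies alike come from B3LYP-D3(BJ)/def2-SVP, gas phase; for both reaction energies the reactant side's energy is taken off the product side's: a difference between the separate, relaxed molecules of the two sides; in this class one molecule becomes two. In electronic energy the reaction energy is 32.5 kcal/mol, with zero-point energy 28.4 kcal/mol: this step's correction comes to -4.1 kcal/mol. The correction is a change in zero-point energy, the energy that every vibration keeps even at absolute zero: where one molecule splits, some of its vibrations turn into translation and rotation of the two parts, which takes from the product side's zero-point energy. Taking every class together, over 8,144 computed steps in which one molecule becomes two, none larger than 24 non-hydrogen atoms, around a median of -3.8 kcal/mol, four in five of the corrections lie from -5.0 kcal/mol to -2.4 kcal/mol; a step of an unknown class can go by this: take 3.8 kcal/mol off its electronic reaction energy, give or take 1.4 kcal/mol. In this class by itself 454 steps are counted: a median correction of -4.1 kcal/mol, with four in five from -4.3 kcal/mol to -3.8 kcal/mol; this step's own correction lies inside that range. The reaction energy with zero-point energy of a further step of this class is estimated by its electronic reaction energy less 4.1 kcal/mol, the margin being 0.3 kcal/mol (how far that range reaches from its median); neither margin says how accurate a reaction energy is at this level: each measures the spread of the correction. On this step, by the count of molecules alone, 32.5 kcal/mol less 3.8 kcal/mol gives 28.7 kcal/mol, 0.3 kcal/mol from the computed 28.4 kcal/mol: inside the count's margin of 1.4 kcal/mol. The class's rule on this step: 32.5 kcal/mol less 4.1 kcal/mol gives 28.4 kcal/mol, which is the computed value to the tenth; the nearer estimate is the class's. B3LYP-D3(BJ)/def2-SVP puts this step's electronic reaction energy too high: on the same geometries ωB97M-V/def2-TZVP gives +26.7 kcal/mol.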